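I start with the bonds to be made and broken, and the labels in `Br[C:6]#[N+:4][O-:1].CC(C)C(=O)[CH:5]=[CH2:7]>>CC(C)C(=O)[C@@H:5]1[O:1][N:4]=[C:6](Br)[CH2:7]1` name them. The step drawn here, read from left to right, is a 1,3-dipolar cycloaddition of a nitrile oxide to an alkene. Two bonds form: C6-C7 and O1-C5. Nothing breaks outright. C6-N4 goes from the triple bond drawn on the left to a double bond, and C7-C5 drops to a single bond. The nitrile oxide is a short, linear-drawn chain: O1 carries the negative formal charge, N4 carries the positive one, and C6 bears a bromine atom as its only substituent. The alkene partner is a ketone. Its carbonyl carbon bears an isopropyl group on one side and a vinyl group on the other. In that vinyl group, C5 is attached to the carbonyl carbon and carries one hydrogen, while C7 is the methylene end and carries two hydrogens. As drawn, the carbon end of the nitrile oxide joins the methylene end of the alkene, and the oxygen end joins the carbon that holds the ketone group. New in the product is a five-membered ring of O1, N4, C6, C7 and C5, with both formal charges gone. C6 keeps its bromine and now has a double bond to N4, C7 is a ring methylene, and C5 bears O1, one hydrogen and the ketone side chain. C5 is also a new stereocentre, drawn as one hand. At the saddle point the reacting atoms form a ring of five atoms, and the ketone's carbonyl group is s-cis to the reacting C7-C5 double bond. The geometries come from B3LYP-D3(BJ)/def2-SVP; the barriers, electronic energies in the gas phase, count from the complex of the two partners. The two molecules first bind to a complex that lies 2.5 kcal/mol below them at B3LYP/def2-SVP; from the separated molecules the saddle point stands at 7.6 kcal/mol: the barriers here count from the complex, where the climb starts. Keep basis-set superposition in mind: with a double-zeta basis, partners that sit close use each other's basis functions, so the complex and the saddle point both come out a few kcal/mol too low relative to the separated molecules. This step's barrier reads 10.1 kcal/mol at B3LYP/def2-SVP and 8.8 kcal/mol at B3LYP-D3(BJ)/def2-SVP, a move by -1.3 kcal/mol. Eight of ten of the 1,474 steps of its class computed alike show a move between -3.4 kcal/mol and -1.2 kcal/mol, with a median of -2.3 kcal/mol: this step lies inside that span. What to allow for on a next step of this class computed alike: 1.1 kcal/mol around the barrier at B3LYP/def2-SVP with the class's median added, as in eight of ten or more of these steps. For this step too the sum came within the allowance: 7.8 kcal/mol, 1.0 kcal/mol from its barrier at B3LYP-D3(BJ)/def2-SVP; without the median added the miss is 1.3 kcal/mol; this step is itself among the 1,474 steps counted.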